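`N[C:9]1([OH:3])O[CH2:5]1.[NH:8]=[CH2:7]`

At first sight of the two structures the forecaster pictured a group transfer around six centres: C5 would pass from C9 to C7 while H3 would leave O3 and land on N8. Partner A is `N[C:9]1([OH:3])[CH2:5]O1`, which bears H3, O3, C5 and C9, and partner B is `[CH2:7]=[NH:8]`, which bears C7 and N8. What can be read off the drawings? C9 carries an amino group and the hydroxyl group O3-H3, and it shares a three-membered ring with C5 and an oxygen. C7 and N8 are joined by a double bond in partner B. Two bonds form and two break. In the product C5-C7 and N8-H3 are new bonds, C5-C9 and O3-H3 are lost, C9-O3 is a double bond and C7-N8 is a single bond, while the ring oxygen stays on both C9 and C5.

What would such a step cost? The forecaster reasoned that opening the three-membered ring, building the carbonyl group and saturating the imine would give the step a large driving force. It thought that breaking a carbon-carbon single bond within a cyclic array would be costly, and it reasoned that carrying the proton over a long arc would add to the cost. The forecaster expected a barrier above that of a simple ene reaction and well below that of homolysis.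

What would the saddle point look like? C5-C9 should be stretched substantially and still unsevered, since the forming C5-C7 bond would have to compensate. The forecaster expected the proton to stand roughly midway between O3 and N8, since the hydroxyl group should be a moderate acid and the imine nitrogen a moderate base. Bond making and bond breaking should keep pace, and that would put the transition state at the centre of the path.

Each of these claims needs its own test. Which frontier orbitals of the two partners lie closest in energy? The gap from the HOMO of partner B to the LUMO of partner A at B3LYP-D3(BJ)/def2-SVP, 8.6 eV, is larger than the gap from the HOMO of partner A to the LUMO of partner B at B3LYP-D3(BJ)/def2-SVP, 6.6 eV. Before any height can be judged, its zero must be named. Barriers are counted from the complex of the two partners; unless something else is named they are given in electronic energy, in the gas phase, at ωB97M-V/def2-TZVP//B3LYP-D3(BJ)/def2-SVP. How much does the whole step release? The calculation gives a -48.2 kcal/mol reaction energy in electronic energy between the minima at the two ends of the path at ωB97M-V/def2-TZVP//B3LYP-D3(BJ)/def2-SVP in the gas phase. How high is the climb on the way there? It comes out as a 35.8 kcal/mol barrier in electronic energy above the complex of the two partners at ωB97M-V/def2-TZVP//B3LYP-D3(BJ)/def2-SVP in the gas phase. The blind forecast of 36.0 kcal/mol for the barrier in electronic energy above the complex of the two partners at ωB97M-V/def2-TZVP//B3LYP-D3(BJ)/def2-SVP in the gas phase lies 0.2 kcal/mol over the calculated value and counts as a hit.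

Where does the proton stand at the top of that climb? Its old bond shows an O3-H3 distance of 0.99 Å at the reactant end of the path and an O3-H3 distance of 1.43 Å at the transition state. Its new bond to nitrogen shows an N8-H3 distance of 1.02 Å at the product end of the path and an N8-H3 distance of 1.13 Å at the transition state. The forecast of 1.30 Å for N8-H3 is 0.17 Å longer than the calculated value.

Next comes the carbon framework. The ring bond shows a C5-C9 distance of 1.47 Å at the reactant end of the path and a C5-C9 distance of 1.69 Å at the transition state. The forecast of 2.05 Å for C5-C9 is 0.36 Å longer than the calculated value. The new carbon-carbon bond shows a C5-C7 distance of 2.44 Å and a C5-C7 distance of 1.53 Å at the product end of the path.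

Distances leave one thing open, the bonding itself. The bond orders are of Wiberg's kind, in the IAO basis and the charges are IAO charges, at B3LYP-D3(BJ)/def2-SVP. How far has each bond come? O3-H3 stands at 67% of its change in bond order at the transition state, and N8-H3 stands at 65% of its change in bond order. On the carbon side, C5-C9 stands at 37% of its change in bond order, and C5-C7 stands at 23% of its change in bond order. How do the proton's old bond and the ring bond compare? O3-H3 is further along than C5-C9 at the transition state. The two remaining bonds stand at a bond order of 1.33 for C9-O3 at the transition state and a bond order of 1.59 for C7-N8.

What of the charge on the two carbons that part? The migrating carbon appears as C5 with a charge of -0.11 e at the reactant end of the path and C5 with a charge of -0.19 e at the transition state. Its old neighbour appears as C9 with a charge of 0.48 e at the reactant end of the path and C9 with a charge of 0.54 e at the transition state.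

One question remains, and it needs the bonds as a group. The four forming and breaking bonds have made 48% of their change in bond order on average. The step carries a synchronicity of 0.75 at the transition state. As for the position of the saddle point on the path, the blind forecast that the transition state would be central holds: this is a central transition state.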